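The bonds to be made and broken are read from the labelled reaction: `Clc1ccc([C:9](=[CH2:6])[N-:4][N+:5]#[C:1]c2ccccc2)cc1>>Clc1ccc([C:9]2=[N:4][N:5]=[C:1](c3ccccc3)[CH2:6]2)cc1`. As drawn, from left to right, this step is a 1,5-electrocyclisation of an N-vinyl nitrile imine.

One bond has to be made, C1-C6, and no bond is lost outright: the remaining changes are changes of order at N4-C9, C1-N5 and C9-C6. The five reacting atoms form an open chain, running C6, C9, N4, N5, C1. At one end stands C6, a terminal methylene carbon with two hydrogens and a double bond to C9. C9 carries a para-chlorophenyl group, and its remaining single bond runs to N4. N4 bears the formal negative charge and has two neighbours, C9 and N5. N5 bears the formal positive charge; it is joined to N4 by a single bond and to C1 by a triple bond. At the other end stands C1, which carries an unsubstituted phenyl group. The two formal charges sit on adjacent nitrogens, and the molecule as a whole is neutral. The chain ends, C6 and C1, are the atoms that must be joined.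

C1-C6 forms, and this new bond closes the chain. N4-C9 rises to a double bond. C1-N5 drops from a triple to a double bond. C9-C6 drops to a single bond. The chlorine and both aryl rings take no part in any drawn change. What is new in the product is a five-membered ring of C1, C6, C9, N4 and N5, with two carbon-nitrogen double bonds, a ring methylene at C6 between the two aryl-bearing carbons, and no formal charges.

In this class one molecule passes through the saddle point; level, geometries and harmonic frequencies: B3LYP-D3(BJ)/def2-SVP, gas phase; both barriers count from the reactant at its lowest located minimum. Zero-point energy is what a molecule's vibrations keep at absolute zero; a barrier takes in its change from starting point to saddle point. 16.0 kcal/mol in electronic energy, 15.4 kcal/mol with zero-point energy: a correction of -0.6 kcal/mol. Over 99 counted reactions of the class: a median of -0.7 kcal/mol, -0.8 kcal/mol to -0.5 kcal/mol for four in five. A margin of 0.2 kcal/mol around the electronic barrier less 0.7 kcal/mol took in at least four in five of these reactions: keep it for a further reaction. Here: 16.0 kcal/mol less 0.7 kcal/mol leaves 15.3 kcal/mol, against 15.4 kcal/mol computed: 0.1 kcal/mol apart, inside the margin.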